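Which bonds have to be made and broken in `FC(F)(F)[C:6]([CH:1]=[CH2:3])=[O:7].CCO[CH:9]=[CH2:4]>>CCO[C@H:9]1[O:7][C:6](C(F)(F)F)=[CH:1][CH2:3][CH2:4]1`, and how high is the barrier of this step? The step drawn here, read from left to right, is a hetero-Diels-Alder reaction of a heterodiene with an alkene.

Two bonds form: C3-C4 and O7-C9. No bond breaks; the other changes are changes of bond order. C3-C1 drops to a single bond, C6-O7 drops to a single bond and C4-C9 drops to a single bond, while C1-C6 rises to a double bond.

The heterodiene is `[CH2:3]=[CH:1][C:6](=[O:7])C(F)(F)F`, with the chain of four atoms O7, C6, C1 and C3 and a double bond at each end of that chain. C6-O7 is the carbonyl bond of a ketone, and C3-C1 is the double bond of a vinyl group, in which C3 is a methylene end and C1 bears one hydrogen. C6 also carries the trifluoromethyl group, which stands outside the chain. The alkene is `[CH2:4]=[CH:9]OCC`, ethyl vinyl ether. Its double bond is C4-C9: C4 is a methylene end, and C9 bears one hydrogen and the ethoxy group. The two methylene ends, C3 and C4, are the pair joined by one new bond, and the carbonyl oxygen O7 and the ethoxy-bearing carbon C9 are the pair joined by the other. At the transition state the reacting atoms form a ring of six atoms, and its shape is endo.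

The product `CCO[C@@H:9]1[CH2:4][CH2:3][CH:1]=[C:6](C(F)(F)F)[O:7]1` has a new six-membered ring of five carbons and one oxygen. In it C9 bears the ethoxy group, O7, C4 and one hydrogen, and is drawn with a defined configuration. C6 keeps the trifluoromethyl group and now bears O7 through a single bond and C1 through a double bond.

Electronic energies in the gas phase, barriers from the separated molecules; both levels on geometries from B3LYP-D3(BJ)/def2-SVP. This step's barrier reads 3.9 kcal/mol at B3LYP-D3(BJ)/def2-SVP and 8.4 kcal/mol at B3LYP-D3(BJ)/def2-TZVP, a move by +4.5 kcal/mol. Its class, 153 steps computed alike, has a median of +3.8 kcal/mol for that change, with eight of ten from +3.0 kcal/mol to +4.5 kcal/mol: this step lies at the upper edge of that span. The barrier at B3LYP-D3(BJ)/def2-SVP with the class's median added came within 0.8 kcal/mol of the barrier at B3LYP-D3(BJ)/def2-TZVP in eight of ten or more of these steps: allow for as much on a next step of the class. For this step too the sum came within the allowance: 7.7 kcal/mol, 0.7 kcal/mol from its barrier at B3LYP-D3(BJ)/def2-TZVP; taken as it is, the barrier at B3LYP-D3(BJ)/def2-SVP misses that at B3LYP-D3(BJ)/def2-TZVP by 4.5 kcal/mol; this step is one of the 153 steps counted.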